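The discussion opens at the reactant end of the path, with the ester `C[C:5](=[O:7])[O:8][C@@H:4]([CH3:2])c1cccc(F)c1`. Its acetyl carbon C5 carries a methyl group, the carbonyl oxygen O7 and the ester oxygen O8. O8 is joined in turn to C4, a stereocentre as drawn, which also bears a hydrogen, a phenyl ring with fluorine in the meta position, and the methyl carbon C2. H2 is one of the three hydrogens on C2. O7 and H2 share no bond in this structure.

The whole step is drawn as `C[C:5](=[O:7])[O:8][C@H:4](c1cccc(F)c1)[CH3:2]>>C[C:5]([OH:7])=[O:8].Fc1cccc([CH:4]=[CH2:2])c1`. The step drawn here, read from left to right, is an ester pyrolysis (syn elimination of an acid from a carboxylic or carbonic ester).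

Comparing the two sides, H2 has moved from C2 to O7, and the ester has come apart into the acid `C[C:5](=[O:8])[OH:7]` and the alkene `[CH2:2]=[CH:4]c1cccc(F)c1`. Three bonds are drawn as forming or breaking: H2-O7 forms, while H2-C2 and C4-O8 break. In the same step C2-C4 rises to a double bond. Within the acid, C5-O7 drops to a single bond and O8-C5 rises to a double bond, and the two oxygens have exchanged roles. The drawing leaves open where on the path the transition state lies and how high it stands. This account keeps to that one step and to what its calculated path contains.

Throughout, energies are given in electronic energy at B3LYP-D3(BJ)/def2-SVP in the gas phase, unless something else is named, and a barrier is counted from the minimum at the reactant end of the path. By bond order is meant the Wiberg bond order in the IAO basis, by charge the IAO charge.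

The bonds to watch are H2-O7, H2-C2 and C4-O8. In the calculation, 27% into the stretch of the path in which the bonds change, the electronic energy at B3LYP-D3(BJ)/def2-SVP in the gas phase stands at 28.4 kcal/mol above the minimum at the reactant end of the path; H2-O7 is 1.78 Å long (bond order 0.06), H2-C2 is 1.10 Å long (0.86), C4-O8 is 1.84 Å long (0.67).

Where on the path does the transition state lie? The transition state comes at 62% of the stretch of the path in which the bonds change. There the reacting atoms H2, C2, C4, O8, C5 and O7 form a ring of six atoms.

How high does it stand? The calculation gives a barrier of 41.2 kcal/mol in electronic energy above the minimum at the reactant end of the path at B3LYP-D3(BJ)/def2-SVP in the gas phase. Beside that figure stands a barrier of 47.1 kcal/mol in electronic energy above the minimum at the reactant end of the path at ωB97M-V/def2-TZVP//B3LYP-D3(BJ)/def2-SVP in the gas phase.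

How far have H2-O7, H2-C2 and C4-O8 gone at that point? The three forming and breaking bonds have made 51% of their change in bond order at the transition state, on average: by that measure (under 40% early, over 60% late) it is central; where it lies on the way, in per cent of the stretch, is another measure. Along the path the bonds change in one stage.

The bonds to read again are H2-O7, H2-C2 and C4-O8. On the computed path, 75% into the stretch of the path in which the bonds change, the electronic energy at B3LYP-D3(BJ)/def2-SVP in the gas phase stands at 30.9 kcal/mol above the minimum at the reactant end of the path; H2-O7 is 1.02 Å long (bond order 0.68), H2-C2 is 1.63 Å long (0.15), C4-O8 is 2.17 Å long (0.10).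

The point at 75% of that stretch is not the path's end: its energy stands 22.3 kcal/mol above the minimum at the product end of the path. The calculation finds a reaction energy in electronic energy between the minima at the two ends of the path at B3LYP-D3(BJ)/def2-SVP in the gas phase that comes to 8.6 kcal/mol.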